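Here is the problem I set myself. The reaction is `C=[C:9]1[NH:7][C:3](=[O:5])[CH2:1][C:4]1(C)C>>[O+:5]#[C-:3].C[C:4](C)=[CH2:1].C=[C:9]=[NH:7]`, one five-membered ring falling into three molecules. On the convention, what follows is electronic energy at B3LYP-D3/TZVP in the gas phase wherever nothing else is named, with each barrier counted from the reactant as the data set optimised it on its own. The energies are the RGD1 data set's own, at B3LYP-D3/TZVP; the set assigned the saddle point to this reaction with a trained classifier and reports no path followed from it at a DFT level; bond orders and charges are ours, at B3LYP-D3(BJ)/def2-SVP on the data set's geometries. How high is the barrier, and what are the lengths of the three breaking bonds at the transition state?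

I read the reactant, `C=[C:9]1[NH:7][C:3](=[O:5])[CH2:1][C:4]1(C)C`. The ring runs C9, N7, C3, C1, C4. C3 carries the carbonyl oxygen O5. C4 carries two methyl groups. C9 carries a methylene group outside the ring.

Now the products. I see `[C-:3]#[O+:5]`, `[CH2:1]=[C:4](C)C` and `C=[C:9]=[NH:7]`. C3 and O5 leave as one molecule. C1 and C4 stay bonded in the second. N7 and C9 stay bonded in the third.

Which ring bonds go? C1-C3 breaks. N7-C3 breaks. C4-C9 breaks. That is three of the five ring bonds. The two ring bonds that remain change as well. C4-C1 rises to a double bond. N7-C9 rises to a double bond. Outside the ring, C3-O5 rises to a triple bond. I commit to that list.

What kind of transition state is this? The reacting atoms form a ring of five atoms, the ring of the reactant itself. How stretched is each breaking bond there? The calculation gives 2.02 Å for C1-C3 and 2.44 Å for C4-C9 and 1.97 Å for N7-C3 at the transition state.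

How much bonding is left in them? A word on the measure: the charges are IAO charges and the bond orders are of Wiberg's kind, in the IAO basis, at B3LYP-D3(BJ)/def2-SVP on the data set's geometries. The calculation gives C1-C3 with a bond order of 0.43 at the transition state, C4-C9 with a bond order of 0.26 and N7-C3 with a bond order of 0.41. How do the surviving ring bonds and the carbonyl bond stand? The calculation finds C4-C1 with a bond order of 1.46, N7-C9 with a bond order of 1.69 and C3-O5 with a bond order of 2.23.

How far has the breaking come overall? By the bond orders, the three breaking bonds have made 64% of their change in bond order on average. On where the saddle point lies: the transition state is late.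

Now the energies. What does it cost to reach the three products? The calculation gives a reaction energy of 62.3 kcal/mol in electronic energy at B3LYP-D3/TZVP in the gas phase (between the molecules of the two sides, each as the data set optimised it on its own). How high is the saddle point? The calculation gives a barrier of 103.3 kcal/mol in electronic energy at B3LYP-D3/TZVP in the gas phase (above the reactant as the data set optimised it on its own). And the way back, three molecules closing to one ring? For that the calculation gives a 41.0 kcal/mol reverse barrier in electronic energy at B3LYP-D3/TZVP in the gas phase (above the separate products, each as the data set optimised it on its own).

The answer: a barrier of 103.3 kcal/mol in electronic energy at B3LYP-D3/TZVP in the gas phase (above the reactant as the data set optimised it on its own); C1-C3 at 2.02 Å and C4-C9 at 2.44 Å and N7-C3 at 1.97 Å at the transition state.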